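`C[C:5](C)=[S+:2][O-:1].COc1cccc([C:8]#[CH:7])c1`

Two bonds have to be made, C5-C8 and O1-C7, in `C[C:5](C)=[S+:2][O-:1].COc1cccc([C:8]#[CH:7])c1>>COc1cccc([C:8]2=[CH:7][O:1][S:2][C:5]2(C)C)c1`. As drawn, from left to right, this step is a 1,3-dipolar cycloaddition of a sulfine (a thiocarbonyl oxide) to an alkyne. I read the left side now. C5 carries two methyl groups and is double-bonded to S2. S2 carries the formal positive charge. O1 carries the formal negative charge and is bonded to S2. On the other partner, C7 is the alkyne end with its hydrogen, and C8 carries the aryl ring with its methoxy group. C5 has to reach C8, and O1 has to reach C7. C5-S2 drops to a single bond. C8-C7 is triple on the left and double on the right. The product holds a ring of five atoms: C8, C7, O1, S2 and C5.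

Now the saddle point. There the reacting atoms form a ring of five atoms. I take the saddle point and the minima on both sides as optimised at B3LYP-D3(BJ)/def2-SVP. That is my base. Two questions are open. How high is the barrier at the level of the geometry? And what do other levels give on these same structures?

Energies are given in electronic energy at B3LYP-D3(BJ)/def2-SVP in the gas phase, unless something else is named, and a barrier is counted from the separated molecules. I start at the base. The calculation gives a barrier in electronic energy above the separated molecules at B3LYP-D3(BJ)/def2-SVP in the gas phase that comes to 12.2 kcal/mol. For the two sides I note a -56.4 kcal/mol reaction energy in electronic energy between the separate, relaxed molecules of the two sides at B3LYP-D3(BJ)/def2-SVP in the gas phase.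

I move on to M06-2X/6-31G(d), as a single point on the same structures. That single point brings a barrier in electronic energy above the separated molecules at M06-2X/6-31G(d)//B3LYP-D3(BJ)/def2-SVP in the gas phase that comes to 15.4 kcal/mol. For the two sides it brings a -60.7 kcal/mol reaction energy in electronic energy between the separate, relaxed molecules of the two sides at M06-2X/6-31G(d)//B3LYP-D3(BJ)/def2-SVP in the gas phase. I write down the shift: going from B3LYP-D3(BJ)/def2-SVP to M06-2X/6-31G(d)//B3LYP-D3(BJ)/def2-SVP, in electronic energy in the gas phase, raises the barrier, counted from the separated molecules, by 3.2 kcal/mol.

Then comes PBE0-D3(BJ)/def2-TZVP, again a single point on those structures. Here I read a barrier in electronic energy above the separated molecules at PBE0-D3(BJ)/def2-TZVP//B3LYP-D3(BJ)/def2-SVP in the gas phase that comes to 19.6 kcal/mol. The two sides stand at a -46.2 kcal/mol reaction energy in electronic energy between the separate, relaxed molecules of the two sides at PBE0-D3(BJ)/def2-TZVP//B3LYP-D3(BJ)/def2-SVP in the gas phase. One shift remains to write down: going from B3LYP-D3(BJ)/def2-SVP to PBE0-D3(BJ)/def2-TZVP//B3LYP-D3(BJ)/def2-SVP, in electronic energy in the gas phase, raises the barrier, counted from the separated molecules, by 7.4 kcal/mol.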